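`C[C:8]([CH:7]=[CH2:1])=[CH2:9].CN(C)C(=O)C[CH:2]=[O:5]`

On the diene, C8 carries a methyl group and sits next to the methylene end C9, while C1, the other methylene end, is bonded to C7, which bears a single hydrogen. On the other partner, C2 is an aldehyde carbon double-bonded to O5, and one methylene links C2 to the carbonyl carbon of a dimethylamide group. The step as drawn is `C[C:8]([CH:7]=[CH2:1])=[CH2:9].CN(C)C(=O)C[CH:2]=[O:5]>>CN(C)C(=O)C[C@H:2]1[CH2:1][CH:7]=[C:8](C)[CH2:9][O:5]1`. The step drawn here, read from left to right, is a hetero-Diels-Alder reaction of a diene with a heterodienophile.

Reading the drawing, two bonds form: C1-C2 and C9-O5. C2-O5 drops to a single bond, C1-C7 and C8-C9 each drop to a single bond, and C7-C8 rises to a double bond. The product is a ring of six atoms, with the methyl group on C8 and the amide side chain on C2.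

The saddle point between these structures is endo. Anyone planning this reaction wants one number for its barrier, yet one saddle point can be quoted in several ways. How high is the barrier in bare electronic energy? Where does it go once vibrations and temperature enter? How far does it move with the method, and with a solvent around the molecules?

We need a convention to begin with: unless something else is named, an energy here is an electronic energy at ωB97M-V/def2-TZVP on geometries from B3LYP-D3(BJ)/def2-SVP in the gas phase and a barrier is counted from the separated molecules. On that footing the step shows a barrier of 26.5 kcal/mol in electronic energy above the separated molecules at ωB97M-V/def2-TZVP//B3LYP-D3(BJ)/def2-SVP in the gas phase.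

With zero-point energy counted in, the calculation places the step at a barrier of 28.2 kcal/mol in electronic energy with zero-point energy above the separated molecules at ωB97M-V/def2-TZVP//B3LYP-D3(BJ)/def2-SVP in the gas phase. Going from electronic energy to electronic energy with zero-point energy at B3LYP-D3(BJ)/def2-SVP in the gas phase raises the barrier, counted from the separated molecules, by 1.7 kcal/mol.

Enthalpy is the next kind of energy, and here the step has a barrier of 27.5 kcal/mol in enthalpy above the separated molecules at ωB97M-V/def2-TZVP//B3LYP-D3(BJ)/def2-SVP in the gas phase. Going from electronic energy to enthalpy at B3LYP-D3(BJ)/def2-SVP in the gas phase moves the barrier, counted from the separated molecules, by 1.0 kcal/mol: the two values count as about the same.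

Free energy comes next, and the step now shows a barrier of 40.8 kcal/mol in free energy (harmonic, 1 atm) above the separated molecules at ωB97M-V/def2-TZVP//B3LYP-D3(BJ)/def2-SVP in the gas phase. Going from electronic energy to free energy (harmonic, 1 atm) at B3LYP-D3(BJ)/def2-SVP in the gas phase raises the barrier, counted from the separated molecules, by 14.3 kcal/mol.

The treatment of low modes after Grimme gives each vibration an entropy between that of a harmonic oscillator and that of a free rotor, the softer the vibration the closer to the rotor, while zero-point energy and enthalpy stay harmonic. With that treatment the step has a barrier of 41.9 kcal/mol in free energy (low modes after Grimme, 1 atm) above the separated molecules at ωB97M-V/def2-TZVP//B3LYP-D3(BJ)/def2-SVP in the gas phase. Going from electronic energy to free energy (low modes after Grimme, 1 atm) at B3LYP-D3(BJ)/def2-SVP in the gas phase raises the barrier, counted from the separated molecules, by 15.4 kcal/mol.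

The standard state is the remaining choice. On the molar standard state, the harmonic treatment gives a barrier of 38.9 kcal/mol in free energy (harmonic, 1 M) above the separated molecules at ωB97M-V/def2-TZVP//B3LYP-D3(BJ)/def2-SVP in the gas phase. Going from electronic energy to free energy (harmonic, 1 M) at B3LYP-D3(BJ)/def2-SVP in the gas phase raises the barrier, counted from the separated molecules, by 12.4 kcal/mol. The treatment after Grimme, on that same standard state, gives a barrier of 40.0 kcal/mol in free energy (low modes after Grimme, 1 M) above the separated molecules at ωB97M-V/def2-TZVP//B3LYP-D3(BJ)/def2-SVP in the gas phase. Going from electronic energy to free energy (low modes after Grimme, 1 M) at B3LYP-D3(BJ)/def2-SVP in the gas phase raises the barrier, counted from the separated molecules, by 13.5 kcal/mol.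

Now the geometries stay put and the method changes. Side by side, the barrier in electronic energy above the separated molecules in the gas phase, always with the saddle point and the minima on both sides as optimised at B3LYP-D3(BJ)/def2-SVP, comes to 20.4 kcal/mol at B3LYP-D3(BJ)/def2-SVP, 21.5 kcal/mol at PBE0-D3(BJ)/def2-TZVP, 27.4 kcal/mol at ωB97X-D/def2-TZVP and 26.5 kcal/mol at ωB97M-V/def2-TZVP. From B3LYP-D3(BJ)/def2-SVP to ωB97X-D/def2-TZVP//B3LYP-D3(BJ)/def2-SVP the barrier, counted from the separated molecules, rises by 7.0 kcal/mol; both barriers are in electronic energy in the gas phase.

Last comes the question of a solvent. The barrier, counted from the separated molecules, moves by 0.4 kcal/mol on the way from the gas phase into a conductor-like polarizable continuum model of acetonitrile, at B3LYP-D3(BJ)/def2-SVP, in electronic energy: the two values count as about the same. The barrier, counted from the separated molecules, moves by 0.4 kcal/mol on the way from the gas phase into the SMD (solvation model based on density) continuum model of acetonitrile, at B3LYP-D3(BJ)/def2-SVP, in electronic energy: the two values count as about the same. A second solvent gets the same two models. The barrier, counted from the separated molecules, moves by 0.3 kcal/mol on the way from the gas phase into a conductor-like polarizable continuum model of toluene, at B3LYP-D3(BJ)/def2-SVP, in electronic energy: the two values count as about the same. The barrier, counted from the separated molecules, moves by 0.4 kcal/mol on the way from the gas phase into the SMD (solvation model based on density) continuum model of toluene, at B3LYP-D3(BJ)/def2-SVP, in electronic energy: the two values count as about the same.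

That leaves the product. The ring closure brings a -24.3 kcal/mol reaction energy in electronic energy between the minima at the two ends of the path at ωB97M-V/def2-TZVP//B3LYP-D3(BJ)/def2-SVP in the gas phase. The same closure brings a -23.2 kcal/mol reaction energy in electronic energy between the minima at the two ends of the path at B3LYP-D3(BJ)/def2-SVP in the gas phase.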